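Groups at the reacting atoms in `CC(C)[CH2:7][C:1]1([N+:2](=[O:4])[O-:9])CCCC1>>CC(C)[CH:7]=[C:1]1CCCC1.[N:2](=[O:4])[OH:9]`: C1 is a ring carbon of a cyclopentane with no hydrogen on it, and it bears the nitro group, N2 with O4 and O9, as well as the chain through C7. Next to it, C7 is a methylene carbon that carries H7, a second hydrogen and an isopropyl group. The step drawn here, read from left to right, is a five-centre loss of nitrous acid from a nitroalkane. In the nitro group as drawn, N2 has the formal plus charge, O4 is the doubly bonded oxygen, and O9 is singly bonded and has the formal minus charge. O9 is the atom that takes the hydrogen from C7: H7-C7 breaks and H7-O9 forms. C1-N2 breaks as well, in the same step, and that cuts the whole nitrogen unit off the ring. Two bonds break here and one forms, and C7-C1 rises to a double bond. New in `CC(C)[CH:7]=[C:1]1CCCC1` is that double bond, from the ring carbon C1 out to C7, which now bears one hydrogen and the isopropyl group. New in `[O:4]=[N:2][OH:9]` is the former H7 on O9, with N2 and O9 both formally neutral. Geometries from B3LYP-D3(BJ)/def2-SVP; on them electronic energies in the gas phase, barriers from the reactant at its lowest located minimum. From M06-2X/def2-TZVP to ωB97M-V/def2-TZVP this step's barrier goes from 46.7 kcal/mol to 44.5 kcal/mol: by -2.2 kcal/mol. Of its class 94 steps are computed alike: for them that move has a median of -1.5 kcal/mol, and eight of ten lie between -1.8 kcal/mol and -1.0 kcal/mol: this step lies under the lower end of that span. Add the class's median to a barrier at M06-2X/def2-TZVP: in eight of ten or more of these steps the sum lay within 0.5 kcal/mol of the barrier at ωB97M-V/def2-TZVP; on a next step of the class allow for as much. With no median added, this step's two barriers, 46.7 kcal/mol and 44.5 kcal/mol, are 2.2 kcal/mol apart; with the median added the sum reads 45.2 kcal/mol and misses by 0.7 kcal/mol: outside the allowance. This step is not among the 94 steps counted.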